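Student: For `C[SiH:9](C)[CH2:7]/[CH:3]=[CH:6]/Oc1ccccc1>>C[SiH:9](C)[C@H:6](Oc1ccccc1)[CH:3]=[CH2:7]`, how high is the barrier, and how much does that number depend on the level of theory?

Tutor: Begin with the bonds. Si9-C6 forms and Si9-C7 breaks. Now read the two sides of the drawing slowly. On the left, the silicon sits on the methylene end C7, and C3 and C6 carry the double bond. On the right, the silicon sits on C6, the carbon that bears the phenoxy group. C3-C6 drops to a single bond and C7-C3 rises to a double bond. The silicon keeps its two methyl groups and its hydrogen, and the phenoxy group stays on C6 throughout.

The step drawn here, read from left to right, is a 1,3-silyl shift of an allylsilane.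

The saddle point and the minima on both sides were optimised at B3LYP-D3(BJ)/def2-SVP, and every other level here is a single point on those structures. That leaves three questions open. How high is the saddle point above the reactant? How do the two sides of the step stand to each other in energy? And how far do these numbers differ from level to level?

Unless something else is named, an energy here is an electronic energy at B3LYP-D3(BJ)/def2-SVP in the gas phase, and a barrier is counted from the reactant at its lowest located minimum. For the climb to the saddle point, the calculation finds a barrier in electronic energy above the reactant at its lowest located minimum at B3LYP-D3(BJ)/def2-SVP in the gas phase that comes to 53.1 kcal/mol. Between the two sides of the step there is a 4.0 kcal/mol reaction energy in electronic energy between the separate, relaxed molecules of the two sides at B3LYP-D3(BJ)/def2-SVP in the gas phase.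

Now for the single points, one level at a time. Start with PBE0-D3(BJ)/def2-TZVP. For the climb, this single point gives a barrier in electronic energy above the reactant at its lowest located minimum at PBE0-D3(BJ)/def2-TZVP//B3LYP-D3(BJ)/def2-SVP in the gas phase that comes to 49.4 kcal/mol. Between the two sides it has a 5.4 kcal/mol reaction energy in electronic energy between the separate, relaxed molecules of the two sides at PBE0-D3(BJ)/def2-TZVP//B3LYP-D3(BJ)/def2-SVP in the gas phase. What is the shift in the barrier? Set against B3LYP-D3(BJ)/def2-SVP, PBE0-D3(BJ)/def2-TZVP//B3LYP-D3(BJ)/def2-SVP lowers the barrier, counted from the reactant at its lowest located minimum, by 3.8 kcal/mol, both in electronic energy in the gas phase.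

Then take ωB97M-V/def2-TZVP. For the climb, the computed value is a barrier in electronic energy above the reactant at its lowest located minimum at ωB97M-V/def2-TZVP//B3LYP-D3(BJ)/def2-SVP in the gas phase that comes to 51.7 kcal/mol. Between the two sides stands a 3.8 kcal/mol reaction energy in electronic energy between the separate, relaxed molecules of the two sides at ωB97M-V/def2-TZVP//B3LYP-D3(BJ)/def2-SVP in the gas phase. And the shift in the barrier this time? Set against B3LYP-D3(BJ)/def2-SVP, ωB97M-V/def2-TZVP//B3LYP-D3(BJ)/def2-SVP lowers the barrier, counted from the reactant at its lowest located minimum, by 1.4 kcal/mol, both in electronic energy in the gas phase.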